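`C[C:4](=O)[NH:3][C:7](C)(N)[NH2:5]`

Which bonds at C4, N3, N5 and C7 have to be made and broken in `C[C:4](=O)[NH:3][C:7](C)(N)[NH2:5]>>[H]/[N:3]=[C:7](/C)N.C[C:4](=O)[NH2:5]`? Sorted by what happens to the bonds, this step stands with steps that start from one molecule, from a public data set, recomputed alike, in which likewise a carbon-nitrogen bond forms, two carbon-nitrogen bonds break and a carbon-nitrogen single bond becomes a double bond. Of a structure only the changing bonds, and which of them have an atom in common, decide on membership; 10 non-hydrogen atoms is the largest member's size.

You can read the answer straight off the labels. C4-N5 forms, C4-N3 breaks, N5-C7 breaks, and C7-N3 rises to a double bond. What are you starting from? You have one molecule, `C[C:4](=O)[NH:3][C:7](C)(N)[NH2:5]`. C4 is a carbonyl carbon that carries a methyl group and its oxygen, and it is bonded to N3 in an amide link. N3 carries one hydrogen and joins C4 to C7. C7 is a saturated carbon with four non-hydrogen neighbours: a methyl group, N3, the amino nitrogen N5 and a second amino group that has no label. And N5? It carries two hydrogens, and C7 is its one non-hydrogen neighbour. At the saddle point the reacting atoms C4, N3, C7 and N5 form a ring of four atoms. What do you end with? You end with two molecules. In acetamide, `C[C:4]([NH2:5])=O`, C4 now bears N5 as its amino nitrogen. In acetamidine, `[H]/[N:3]=[C:7](/C)N`, C7 now bears N3 as an imine nitrogen with one hydrogen.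

Electronic energies in the gas phase, barriers from the minimum at the reactant end of the path; both levels on geometries from B3LYP-D3(BJ)/def2-SVP. +1.9 kcal/mol: by so much this step's barrier moves from B3LYP-D3(BJ)/def2-SVP, 56.0 kcal/mol, to ωB97M-V/def2-TZVP, 57.9 kcal/mol. The 162 steps of its class computed alike show +0.1 kcal/mol in the median for that change, eight of ten between -2.4 kcal/mol and +4.5 kcal/mol: this step lies inside that span. The class's median move is small, +0.1 kcal/mol, so it is the allowance that counts; for a next step computed alike expect the barrier at ωB97M-V/def2-TZVP within 4.4 kcal/mol of its barrier at B3LYP-D3(BJ)/def2-SVP plus the class's median: eight of ten or more of the counted steps lay inside. With nothing added this step's barriers at B3LYP-D3(BJ)/def2-SVP and at ωB97M-V/def2-TZVP lie 1.9 kcal/mol apart; once the median is added the distance is 1.8 kcal/mol (the sum: 56.1 kcal/mol): within the allowance. This step is itself among the 162 steps counted.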